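`CS[C:5]([O:6][C@@H:4](CCOC(C)=O)[CH2:3]C)=[S:2]>>CC(=O)OCC/[CH:4]=[CH:3]/C.CS[C:5](=[O:6])[SH:2]`

`COC(=O)CC[C@H:4]([CH2:3]C)[O:6][C:5](SC)=[S:2]>>COC(=O)CC/[CH:4]=[CH:3]/C.CS[C:5](=[O:6])[SH:2]`

The pair shown is made of two reactions of a single class: each time, from left to right as drawn, a Chugaev elimination.

The single change between the two structures is one group: an acetoxymethyl group in the acetoxymethyl member, a (methoxycarbonyl)methyl group in the (methoxycarbonyl)methyl member. On the left-hand side of each reaction stands one molecule. Its C5 bears a methylsulfanyl group, a double bond to S2 and a single bond to O6; O6 is bonded to C4, and C4 to C3, which carries H3 and a methyl group. The right-hand side holds two molecules: an alkene built on C3 and C4, and a second molecule made up of C5, O6, S2, H3 and the methylsulfanyl group. In both members H3-S2 forms as a new bond, while H3-C3 and C4-O6 break. C3-C4 rises to a double bond, O6-C5 rises to a double bond, and C5-S2 drops to a single bond. The changed group sits further off from these atoms. On the left-hand side one methylene carbon joins it to C4, the carbon that bears O6; on the right-hand side that methylene joins it to C4 of the alkene, and the second molecule holds no part of it.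

A difference of 1.0 kcal/mol or less is too close to call; above that, the lower reaction energy is the more negative or less positive one; both reaction energies are defined alike: the difference between the separate, relaxed molecules of the two sides, with the left-hand side subtracted; at neither level is a structure relaxed again: reactants and products stand as optimised at B3LYP-D3(BJ)/def2-SVP; what is compared throughout is the electronic reaction energy in the gas phase.

At B3LYP/def2-SVP, 9.3 kcal/mol is computed as the reaction energy of the acetoxymethyl member, 8.9 kcal/mol as that of the (methoxycarbonyl)methyl member; neither is named as the lower, since 0.4 kcal/mol is too close to call.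

The acetoxymethyl member has a reaction energy of 15.9 kcal/mol at B3LYP-D3(BJ)/def2-SVP, the (methoxycarbonyl)methyl member one of 18.0 kcal/mol: a difference of 2.1 kcal/mol, and the acetoxymethyl member lies lower.

The difference, the (methoxycarbonyl)methyl member's reaction energy less the acetoxymethyl member's, is what a formal exchange would cost or give: the (methoxycarbonyl)methyl member's reaction forwards together with the acetoxymethyl member's backwards.

The step from B3LYP/def2-SVP to B3LYP-D3(BJ)/def2-SVP changes the reaction energy of the acetoxymethyl member by +6.6 kcal/mol and that of the (methoxycarbonyl)methyl member by +9.1 kcal/mol: the difference goes from -0.4 kcal/mol to +2.1 kcal/mol, a change of 2.5 kcal/mol.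

From 141 reactions of this class 124 pairs were formed and counted: by size, reaction energies shift by 7.5 kcal/mol in the median and differences change by 1.0 kcal/mol; eight in ten differences change by no more than 2.0 kcal/mol; a lower member is named at B3LYP/def2-SVP in 94 pairs; at B3LYP-D3(BJ)/def2-SVP that member stays lower in 78, gives way in 3, and the call is too close in 13; this pair is one of the pairs counted for the class.

For one more pair from the class, the difference at B3LYP/def2-SVP is kept as the estimate at B3LYP-D3(BJ)/def2-SVP, with 2.0 kcal/mol either way covering eight cases out of ten; the lower member stays the lower in 78 of 94 pairs that can be ranked; for a single reaction energy the median shift is 7.5 kcal/mol: at least twice a difference's 1.0 kcal/mol; agreement between the two settings is counted; the accuracy of either level is a separate matter.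

For this pair the rule is off by 2.5 kcal/mol, a miss outside the 2.0 kcal/mol that covers eight pairs in ten; and a ranking is possible at B3LYP-D3(BJ)/def2-SVP (the acetoxymethyl member lower) but not at B3LYP/def2-SVP.

How often such an estimate holds was counted on some computed cases of the class; for further cases it may hold less often.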